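`[H]/N=[C:6](/C)[C@H:8](O)[C@@H:1](N)[OH:4]`

You have three bonds to make or break here, C6-O4 to make, C8-C6 and C1-O4 to break, and you read them off this reaction: `[H]/N=[C:6](/C)[C@H:8](O)[C@@H:1](N)[OH:4]>>N/[CH:1]=[CH:8]/O.[H]/N=[C:6](/C)[OH:4]`. In this step, as in every member of its class, a carbon-oxygen bond forms, a carbon-carbon bond breaks, a carbon-oxygen bond breaks and a carbon-carbon single bond becomes a double bond; the members are steps that start from one molecule, all from two public data sets and recomputed here. Of a structure only the changing bonds, and which of them have an atom in common, decide on membership; 10 non-hydrogen atoms is the largest member's size.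

What is the starting molecule? Look at `[H]/N=[C:6](/C)[C@H:8](O)[C@@H:1](N)[OH:4]`: a four-carbon chain, running from a methyl group through C6 and C8 to C1. C6 is the imine carbon, double-bonded to a nitrogen that carries one hydrogen. C8, next along, bears a hydroxyl group and one hydrogen. C1, at the end of the chain, bears an amino group, one hydrogen and the hydroxyl oxygen O4. C8 and C1 are both stereocentres as drawn. Where does O4 go? It changes partner, from C1 to C6, and keeps its hydrogen. C6 parts from C8 and takes its methyl group and imine nitrogen with it. At the saddle point the reacting atoms C6, O4, C1 and C8 form a ring of four atoms. Two molecules come out. One is `[H]/N=[C:6](/C)[OH:4]`, in which C6 now bears O4 as a hydroxyl group. The other is `N/[CH:1]=[CH:8]/O`: C8-C1 rises to a double bond, with the hydroxyl group on C8 and the amino group on C1, drawn trans across it.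

Geometries from B3LYP-D3(BJ)/def2-SVP; on them electronic energies in the gas phase, barriers from the minimum at the reactant end of the path. This step's barrier reads 63.0 kcal/mol at B3LYP/def2-SVP and 62.9 kcal/mol at B3LYP-D3(BJ)/def2-SVP, a move by -0.1 kcal/mol. The 343 steps of its class computed alike show -0.1 kcal/mol in the median for that change, eight of ten between -0.8 kcal/mol and +0.4 kcal/mol: this step lies inside that span. A small median move, -0.1 kcal/mol: the allowance is what to mind; take the barrier at B3LYP/def2-SVP of a next step computed alike and add the median of its class; the barrier at B3LYP-D3(BJ)/def2-SVP should lie within 0.7 kcal/mol of that: of the steps counted, eight of ten or more bear that out. With nothing added this step's barriers at B3LYP/def2-SVP and at B3LYP-D3(BJ)/def2-SVP lie 0.1 kcal/mol apart; once the median is added the distance is 0.0 kcal/mol (the sum: 62.9 kcal/mol): within the allowance. This step belongs to the 343 steps counted.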